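`FC(F)(F)[C@H:2]([C@H:1](c1ccccc1)[CH:6]=[CH2:5])[CH:3]=[CH2:4]`

Two bonds carry this case: C5-C4 forms and C1-C2 breaks in `FC(F)(F)[C@H:2]([C@H:1](c1ccccc1)[CH:6]=[CH2:5])[CH:3]=[CH2:4]>>FC(F)(F)/[CH:2]=[CH:3]/[CH2:4][CH2:5]/[CH:6]=[CH:1]\c1ccccc1`. In the reactant, C1 bears the phenyl ring and C2 bears the trifluoromethyl group. Each of these two carbons also bears a vinyl group: the one made up of C5 and C6 stands on C1, and the one made up of C3 and C4 stands on C2. The double bonds of the drawing change place as well: C6-C1 rises to a double bond, C2-C3 rises to a double bond, C5-C6 drops to a single bond and C3-C4 drops to a single bond. In the product, C4 and C5 are methylene carbons in an open chain, the trifluoromethyl group stands on the double bond C2-C3, and the phenyl ring stands on the double bond C6-C1.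

As drawn, from left to right, this step is a Cope rearrangement.

The saddle point of this step and the minima on both sides were optimised at B3LYP-D3(BJ)/def2-SVP, and each of the other levels below is a single point on those geometries. At the saddle point the reacting atoms form a ring of six atoms, a chair.

Two matters remain open. How high is the barrier, and how much energy separates reactant from product? And how far does each answer differ from one level to the next?

The setting, unless another is named: electronic energy, B3LYP-D3(BJ)/def2-SVP, the gas phase, with a barrier measured from the reactant at its lowest located minimum. The calculation finds a barrier of 29.7 kcal/mol in electronic energy above the reactant at its lowest located minimum at B3LYP-D3(BJ)/def2-SVP in the gas phase for this step. For the step as a whole, the same calculation yields a -5.8 kcal/mol reaction energy in electronic energy between the reactant and the product, each at its lowest located minimum at B3LYP-D3(BJ)/def2-SVP in the gas phase.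

What happens when the basis set stays and another functional takes over? That case is ωB97X-D/def2-SVP. On those geometries the step has a barrier of 38.2 kcal/mol in electronic energy above the reactant at its lowest located minimum at ωB97X-D/def2-SVP//B3LYP-D3(BJ)/def2-SVP in the gas phase. Reactant and product stand apart by a -5.1 kcal/mol reaction energy in electronic energy between the reactant and the product, each at its lowest located minimum at ωB97X-D/def2-SVP//B3LYP-D3(BJ)/def2-SVP in the gas phase. Set against B3LYP-D3(BJ)/def2-SVP, ωB97X-D/def2-SVP//B3LYP-D3(BJ)/def2-SVP raises the barrier, counted from the reactant at its lowest located minimum, by 8.5 kcal/mol; both barriers are in electronic energy in the gas phase.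

The two remaining levels share one basis set, a different one from that of the geometry, and they differ from each other in the functional. Take PBE0-D3(BJ)/def2-TZVP next. Here the step has a barrier of 31.9 kcal/mol in electronic energy above the reactant at its lowest located minimum at PBE0-D3(BJ)/def2-TZVP//B3LYP-D3(BJ)/def2-SVP in the gas phase. Its two ends are separated by a -6.1 kcal/mol reaction energy in electronic energy between the reactant and the product, each at its lowest located minimum at PBE0-D3(BJ)/def2-TZVP//B3LYP-D3(BJ)/def2-SVP in the gas phase. Set against B3LYP-D3(BJ)/def2-SVP, PBE0-D3(BJ)/def2-TZVP//B3LYP-D3(BJ)/def2-SVP raises the barrier, counted from the reactant at its lowest located minimum, by 2.2 kcal/mol; both barriers are in electronic energy in the gas phase.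

That leaves M06-2X/def2-TZVP. On the same geometries the step shows a barrier of 35.6 kcal/mol in electronic energy above the reactant at its lowest located minimum at M06-2X/def2-TZVP//B3LYP-D3(BJ)/def2-SVP in the gas phase. For the two ends of the step the calculation yields a -4.4 kcal/mol reaction energy in electronic energy between the reactant and the product, each at its lowest located minimum at M06-2X/def2-TZVP//B3LYP-D3(BJ)/def2-SVP in the gas phase. Set against B3LYP-D3(BJ)/def2-SVP, M06-2X/def2-TZVP//B3LYP-D3(BJ)/def2-SVP raises the barrier, counted from the reactant at its lowest located minimum, by 5.9 kcal/mol; both barriers are in electronic energy in the gas phase.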